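`Cl[C:5](=[CH2:4])[CH:1]=[O:7].C1C[CH:9]=[CH:6]O1`

Start with what is drawn, and assume nothing more. On C5 of `Cl[C:5](=[CH2:4])[CH:1]=[O:7]` sits a chlorine, and on C5 of `CC[C:5](=[CH2:4])[CH:1]=[O:7]` an ethyl group; in both, C5 also carries the methylene end C4 and the aldehyde carbon C1, which bears O7. Each of the two meets the same partner, `C1C[CH:9]=[CH:6]O1`, whose C9 and C6 are joined by the ring's double bond, with C6 bearing the ring oxygen. Two bonds form, C4-C9 and O7-C6, and the reacting atoms make a ring of six atoms, exo in both members. So the changed group stands on an atom that forms no new bond, right next to C4, which forms one.

What should this one group do to the barrier? The forecaster reasoned that electron density would drain from C9 toward C5, C1 and O7. It argued that chlorine would stabilise that charge and hold the accepting orbital low. It argued that ethyl would destabilise the charge and raise that orbital. The forecaster expected the chloro member to have the lower barrier, and it guessed a size for the gap.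

Energies are given in electronic energy at ωB97M-V/def2-TZVP//B3LYP-D3(BJ)/def2-SVP in the gas phase, unless something else is named, and a barrier is counted from the separated molecules. The blind forecast that the chloro member would have the lower barrier holds: the barrier in electronic energy above the separated molecules at ωB97M-V/def2-TZVP//B3LYP-D3(BJ)/def2-SVP in the gas phase for the chloro member, 17.3 kcal/mol, is lower than that for the ethyl member, 22.5 kcal/mol. Set member against member, the barrier in electronic energy above the separated molecules at ωB97M-V/def2-TZVP//B3LYP-D3(BJ)/def2-SVP in the gas phase of the chloro member lies 5.2 kcal/mol below that of the ethyl member. On the size of that gap, the blind forecast of 2.5 kcal/mol for the gap by which the chloro member would lie below the other, both barriers taken in electronic energy above the separated molecules at ωB97M-V/def2-TZVP//B3LYP-D3(BJ)/def2-SVP in the gas phase, came out 2.7 kcal/mol too small.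

What has to be known now is what each transition state looks like. The group stands beside C4, and the bond to ask about is the one at that carbon. In the optimised structures, C4-C9 at the transition state of the chloro member, 2.00 Å, is shorter than that bond at the transition state of the ethyl member, 2.04 Å. And the other new bond? The calculation has it that O7-C6 at the transition state of the chloro member, 2.46 Å, is longer than that bond at the transition state of the ethyl member, 2.34 Å.

A distance is one measure; how much of each bond has been made at that point? By bond order is meant the Wiberg bond order in the IAO basis, at B3LYP-D3(BJ)/def2-SVP. In the computed structures, the mean share of their change in bond order that the two forming bonds have made at the transition state of the ethyl member, 34%, and that at the transition state of the chloro member, 32%, are about the same. Which bond is further along inside each member? C4-C9 is further along than O7-C6 at the transition state of the chloro member, and at the transition state of the ethyl member, C4-C9 is further along than O7-C6. How evenly do the two bonds change? By the calculation, the synchronicity at the transition state of the chloro member, 0.48, is smaller than that at the transition state of the ethyl member, 0.60. Where on the path does each transition state stand? In both cases the answer is one clause: the transition state is early in both members.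

Where does the step end? In the calculation, the reaction energy in electronic energy between the separate, relaxed molecules of the two sides at ωB97M-V/def2-TZVP//B3LYP-D3(BJ)/def2-SVP in the gas phase for the ethyl member, -32.8 kcal/mol, is higher than that for the chloro member, -36.1 kcal/mol. What of the barriers at the level used for the geometries? The calculation also finds that the barrier in electronic energy above the separated molecules at B3LYP-D3(BJ)/def2-SVP in the gas phase for the ethyl member, 14.7 kcal/mol, is higher than that for the chloro member, 9.9 kcal/mol.

Does the O7-C6 distance go along with the barrier in this pair?

In this pair the lower barrier in electronic energy above the separated molecules at ωB97M-V/def2-TZVP//B3LYP-D3(BJ)/def2-SVP in the gas phase goes with the longer O7-C6 distance at the transition state.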